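Notes to self on the aminal pair. Read the drawings before anything else. The vinyl member is `C=C[N:7](C)[CH2:9][N:2](C)[CH3:8]`, the methyl member is `C[N:2]([CH3:8])[CH2:9][N:7](C)C`. In both, the methylene carbon C9 sits between the two nitrogens N2 and N7, and N2 carries the methyl carbon C8 plus a spectator methyl. N7 carries one spectator methyl in both members, and its remaining group is what varies: a vinyl group in one, a methyl group in the other. The varied group therefore sits directly on a reacting atom.

What has to change, from the drawings: C8-N7 forms, C8-N2 breaks, C9-N7 breaks, and C9-N2 rises to a double bond. The products are `[CH2:9]=[N:2]C` in both cases, next to `C=C[N:7](C)[CH3:8]` or `C[N:7](C)[CH3:8]`. The reacting atoms C8, N2, C9 and N7 make up a ring of four atoms at the transition state. N7 takes part in two of the changing bonds, one to C8 and one to C9.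

The blind guess from structures alone went like this. The forecaster reasoned that a vinyl group on N7 would draw the nitrogen lone pair into the double bond of the vinyl group. It thought that this should make N7 a weaker nucleophile toward C8. The forecaster judged the loosening of C9-N7 to be the dominant event, and it expected the vinyl group to take up the electron density that would gather on N7. It also expected C9-N7 to be weaker in the vinyl reactant. The forecaster concluded that the vinyl member would have the lower barrier, and it expected a small gap.

Conventions for the energies: the level is B3LYP-D3/TZVP in the gas phase and the energies are given in electronic energy, unless something else is named; a barrier is counted from the reactant as the data set optimised it on its own. The energies are the RGD1 data set's own, at B3LYP-D3/TZVP; the set assigned each saddle point to its reaction with a trained classifier and reports no path followed from any of them at a DFT level; bond orders and charges are ours, at B3LYP-D3(BJ)/def2-SVP on the data set's geometries. On which member: the blind forecast that the vinyl member would have the lower barrier does not hold: the barrier in electronic energy at B3LYP-D3/TZVP in the gas phase (above the reactant as the data set optimised it on its own) for the vinyl member, 89.8 kcal/mol, is higher than that for the methyl member, 85.5 kcal/mol. As for the size, the blind forecast of 2.0 kcal/mol for the gap by which the vinyl member would lie below the other, both barriers taken in electronic energy at B3LYP-D3/TZVP in the gas phase (above the reactant as the data set optimised it on its own), came out 6.3 kcal/mol too large. Stated from one member to the other, the barrier in electronic energy at B3LYP-D3/TZVP in the gas phase (above the reactant as the data set optimised it on its own) of the methyl member lies 4.3 kcal/mol below that of the vinyl member.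

Now the two saddle points, bond by bond. Housekeeping for anything about how far a bond has changed: charges are IAO charges and bond orders are Wiberg bond orders in the IAO basis, at B3LYP-D3(BJ)/def2-SVP on the data set's geometries. N7 bears the varied group. The bonds to ask about next are C8-N7 and C9-N7, the two that touch N7. Across the pair, the two members are about the same in the C8-N7 distance, the C9-N7 distance, the charge on C8, the charge on N2, the charge on C9 and the charge on N7, all at the transition state. Within the vinyl member, C8-N7 is further along than C9-N7 at the transition state of the vinyl member, and C8-N2 is further along than C9-N7 at the transition state of the vinyl member. For the methyl member the same two questions: at the transition state of the methyl member, C8-N7 is further along than C9-N7, and C8-N2 is further along than C9-N7 at the transition state of the methyl member. So the blind guess that the loosening of C9-N7 would be the dominant event does not hold at either transition state.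

Where each saddle point stands between its two sides: the transition state of the vinyl member is central, whereas the transition state of the methyl member is early. The products come with a reaction energy of 15.9 kcal/mol in electronic energy at B3LYP-D3/TZVP in the gas phase (between the molecules of the two sides, each as the data set optimised it on its own) for the vinyl member. The optimised structures give a reaction energy of 14.9 kcal/mol in electronic energy at B3LYP-D3/TZVP in the gas phase (between the molecules of the two sides, each as the data set optimised it on its own) for the methyl member.

That leaves the bond that does not touch N7 at all, C8-N2. In the computed geometries C8-N2 at the transition state of the vinyl member, 2.34 Å, is longer than that bond at the transition state of the methyl member, 2.24 Å. And how does this distance go with the barrier in the pair? In this pair the lower barrier in electronic energy at B3LYP-D3/TZVP in the gas phase goes with the shorter C8-N2 distance at the transition state.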